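The reactant `O[CH:9]1[O:3][CH2:8][CH2:5]1` is a ring of four atoms: the oxygen O3, the methylene carbons C8 and C5, and the carbon C9. A hydroxyl group stands on C9, and O3 is its ring neighbour, so C9 sits between two oxygen atoms. C8 is joined to O3 and to C5 and carries only hydrogens beside them, as does C5. The products are `[O:3]=[CH:9]O` and `[CH2:8]=[CH2:5]`. To reach them C9-C5 breaks and C8-O3 breaks, while C9-O3 rises to a double bond and C8-C5 rises to a double bond. The whole change reads `O[CH:9]1[O:3][CH2:8][CH2:5]1>>O[CH:9]=[O:3].[CH2:8]=[CH2:5]`, and the four reacting atoms are the ring atoms themselves.

From the structures alone the forecaster reasoned that the position of C9 between two oxygens should decide the sequence. It reasoned that a stretching of C9-C5 would let the lone pairs of both oxygens support the carbon left electron-deficient. A rupture of C8-O3 in the opening phase was expected to leave an unsupported primary carbon and an oxygen with nothing to compensate it. The forecaster concluded that C9-C5 would change before C8-O3, and that the path would run in two stages through one saddle point. The forecaster argued that two sigma bonds would have to be traded for pi bonds, and it thought that the two oxygens on C9 and the opening of the small ring should ease that trade. The transition state itself was expected to be central.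

Two conventions come before any number. For the energies, the level is B3LYP-D3(BJ)/def2-SVP in the gas phase and the energies are given in electronic energy, unless something else is named; a barrier is counted from the minimum at the reactant end of the path. For the bonds, the bond orders are of Wiberg's kind, in the IAO basis.

The path is now followed from the reactant end, with the eye on the two ring bonds that have to go. In the opening part of the climb, at 25% of the stretch of the path in which the bonds change the electronic energy at B3LYP-D3(BJ)/def2-SVP in the gas phase is 30.3 kcal/mol above the minimum at the reactant end of the path, with C9-C5 at 1.78 Å (bond order 0.83), C8-O3 at 1.75 Å (0.80). The next thing to find is the top of the profile. The calculation locates it with a 51.2 kcal/mol barrier in electronic energy above the minimum at the reactant end of the path at B3LYP-D3(BJ)/def2-SVP in the gas phase. A single-point energy on the same geometry gives a 53.9 kcal/mol barrier in electronic energy above the minimum at the reactant end of the path at ωB97M-V/def2-TZVP//B3LYP-D3(BJ)/def2-SVP in the gas phase. On the height of the climb, the blind forecast of 52.0 kcal/mol for the barrier in electronic energy above the minimum at the reactant end of the path at B3LYP-D3(BJ)/def2-SVP in the gas phase lies 0.8 kcal/mol over the calculated value and counts as a hit.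

Where on the stretch does this summit stand? In the computed profile the transition state lies at 57% of the stretch of the path in which the bonds change. The blind forecast that the transition state would be central holds: judged by how far the bond changes have come, the transition state is central.

How do the two breaking bonds stand relative to each other? For the carbon-carbon bond, C9-C5 is half changed at 55% of the stretch of the path in which the bonds change. For the carbon-oxygen bond, C8-O3 is half changed at 53% of that stretch. At the summit itself, C8-O3 and C9-C5 are about equally far along at the transition state. Turning to the sequence: the blind forecast that C9-C5 would change before C8-O3 along the path stays open: the calculation does not settle it.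

Beyond the summit the same two distances are worth a further look, now on the side of the separating fragments. There at 76% of the stretch of the path in which the bonds change the electronic energy at B3LYP-D3(BJ)/def2-SVP in the gas phase is 42.2 kcal/mol above the minimum at the reactant end of the path, with C9-C5 at 2.12 Å (bond order 0.16), C8-O3 at 2.06 Å (0.14). As to the form of the whole path, the blind forecast that the path would run in two stages does not hold: along the path the bonds change in one stage.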